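Notes to self on the ring opening `NC(=[NH2+])[N:3]1[CH-:5][C@H:4]1O>>NC(N)=[N:3]/[CH:5]=[CH:4]\O`. On seeing the structures, the forecaster thought of a three-membered ring that should be ready to spring open. As drawn, the reactant `NC(=[NH2+])[N:3]1[CH-:5][C@H:4]1O` has N3, C4 and C5 in one ring, with a formally cationic guanidinium group attached to N3, a formal negative charge on C5, and a hydroxyl group on C4. The product `NC(N)=N/C=C\O` is an open, neutral chain.

What the drawings require is simple. C4-N3 breaks. In the product C4 and C5 are drawn with a double bond between them, and N3 is drawn doubly bonded to the guanidine carbon, whose double bond to the formerly cationic nitrogen has dropped to a single bond.

The forecaster reasoned that the opening would annihilate two opposite formal charges and relieve the small ring at once. It reasoned that the lone pair on C5 should push into the space between C4 and C5 while the electrons of the breaking bond would stay on N3. The forecaster argued that the cationic group on N3 would take up those electrons, so that N3 should leave easily. To the forecaster, the missing medium should make the cancelling of charges an especially strong driving force. From this the forecaster concluded that the climb should be small. It reasoned that the saddle point would lie close to the reactant, and that C4-N3 should there be stretched only moderately beyond its ring value.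

Now the calculation, geometry before energy. At the start the optimised structure has C4-N3 measuring 1.45 Å at the reactant end of the path. The saddle point, where the reacting atoms form a ring of three atoms, shows C4-N3 measuring 1.80 Å at the transition state and a single imaginary frequency of 467i cm-1. On that distance, the blind forecast of 1.95 Å for C4-N3 at the transition state came out 0.15 Å too long, which counts as a hit.

Next question: how far have the bonds come at that point? A convention to fix for later reading: the bond orders are of Wiberg's kind, in the IAO basis and the charges are IAO charges, at B3LYP-D3(BJ)/def2-SVP. The breaking bond appears as C4-N3 with a bond order of 0.46 at the transition state, and C4-N3 stands at 51% of its change in bond order. The other two ring bonds are C4-C5 with a bond order of 1.18 and C5-N3 with a bond order of 0.98. For the charges, C4 carries a charge of 0.16 e on C4 at the reactant end of the path and then a charge of 0.26 e on C4 at the transition state. N3 carries a charge of -0.22 e on N3 at the reactant end of the path and then a charge of -0.29 e on N3 at the transition state. As for the course of the whole path, the path runs in two stages through a single transition state, with no minimum between them. Where the saddle point sits along it: the blind forecast that the transition state would be early does not hold: the saddle point is central.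

Finally the energies. Convention for these notes: the level is ωB97M-V/def2-TZVP//B3LYP-D3(BJ)/def2-SVP in the gas phase and the energies are given in electronic energy, unless something else is named; a barrier is counted from the minimum at the reactant end of the path. From one end of the path to the other the calculation finds a reaction energy of -62.6 kcal/mol in electronic energy between the minima at the two ends of the path at ωB97M-V/def2-TZVP//B3LYP-D3(BJ)/def2-SVP in the gas phase. The climb to the saddle point comes out as a barrier of 11.3 kcal/mol in electronic energy above the minimum at the reactant end of the path at ωB97M-V/def2-TZVP//B3LYP-D3(BJ)/def2-SVP in the gas phase. The blind forecast of 5.0 kcal/mol for the barrier in electronic energy above the minimum at the reactant end of the path at ωB97M-V/def2-TZVP//B3LYP-D3(BJ)/def2-SVP in the gas phase came out 6.3 kcal/mol too low.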